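Start with the ring of five reacting atoms at the saddle point of this step, `CC(=O)[C:4]#[N+:9][O-:6].CC(C)(C)[C:3]#[CH:2]>>CC(=O)[c:4]1[n:9][o:6][cH:2][c:3]1C(C)(C)C`. Which atoms are they? Going round, you meet C4, N9, O6, C2 and C3, and the link from C3 back to C4 completes the circuit.

Now look at the left side of the arrow. One reactant, `CC(=O)[C:4]#[N+:9][O-:6]`, is a nitrile oxide. It carries an acetyl group on C4, and C4 is joined by a triple bond to N9, which bears the formal positive charge. N9 in turn holds O6, which bears the formal negative charge. The other reactant, `[CH:2]#[C:3]C(C)(C)C`, is a terminal alkyne: C3 bears the tert-butyl group, C2 bears the one hydrogen, and a triple bond joins these two carbons.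

What must happen to reach the right side? Each end of the chain C4, N9, O6 has to meet a carbon of the alkyne. C4 meets C3, so C4-C3 forms, and O6 meets C2, so O6-C2 forms. That makes two new bonds, and no bond breaks. Notice the pairing: the carbon with the acetyl group meets the carbon with the tert-butyl group, and the oxygen meets the carbon with the hydrogen.

And what do you get? You get `CC(=O)[c:4]1[n:9][o:6][cH:2][c:3]1C(C)(C)C`, an isoxazole with a five-membered ring in which N9 and O6 are neighbours. The acetyl group stands on C4, the tert-butyl group stands on C3, and C2 keeps its hydrogen between C3 and O6. Neither of the two groups carries a label, and each stays on the carbon where it began. The formal charges on N9 and O6 are gone from the drawing.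

How high is the pass on the way there? Energies are electronic, at B3LYP-D3(BJ)/def2-SVP; the barrier is counted from the complex of the two partners; each number in a solvent rests on single points at the gas-phase geometries and is set against the gas phase; 0.5 kcal/mol or less counts as about the same. The calculation gives this step a barrier of 17.3 kcal/mol in the gas phase. In the conductor-like model acetonitrile raises the barrier by 1.2 kcal/mol and toluene raises it by 0.6 kcal/mol. In SMD acetonitrile raises the barrier by 1.4 kcal/mol and toluene raises it by 0.9 kcal/mol. The conductor-like model and SMD lie within 0.5 kcal/mol of each other in the barrier, for each solvent. Charges are IAO charges. The labelled atoms are C4, N9 and O6 of the nitrile oxide and C3 and C2 of the alkyne: at them C4-C3 and O6-C2 form, while C4-N9, N9-O6 and C3-C2 stay in place and change their order. Signs aside, the labelled atoms bear 0.24 e less charge at the transition state than at the reactant end of the path. Of every 100 steps computed alike whose labelled atoms bear over 0.10 e less charge, signs aside, at the transition state, acetonitrile in the conductor-like model lowers the barrier in 31, leaves it about the same in 37 and raises it in 32: this step is one of the 32 with the higher barrier; in SMD acetonitrile raises this step's barrier.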